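Two bonds have to be made in `O=C1CC[N+:1](=[CH2:5])[N-:3]1.C[C:4]#[C:7]C1CCC1>>C[C:4]1=[C:7](C2CCC2)[CH2:5][N:1]2CCC(=O)[N:3]21`: C5-C7 and N3-C4. No bond is drawn as broken. The drawn bonds C5-N1 and C4-C7 change as well: C5-N1 drops to a single bond, and the triple bond C4-C7 becomes a double bond. The left-hand partner is built on a five-membered ring that holds two adjacent nitrogen atoms and a carbonyl group. N1 carries the formal positive charge and the double bond to the methylene carbon C5, which bears two hydrogen atoms on both sides of the arrow. N3 carries the formal negative charge and stands between N1 and the carbonyl carbon. The right-hand partner is an alkyne with a methyl group on C4 and a cyclobutyl group on C7. In the product, C5 stands between N1 and C7, and C4 is bonded to N3 and C7. The product is built from two five-membered rings that share both nitrogen atoms, with the methyl and cyclobutyl groups on the carbon-carbon double bond of the new ring.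

The step drawn here, read from left to right, is a 1,3-dipolar cycloaddition of an azomethine imine to an alkyne.

Each forming bond can be read along the path by two quantities: its length and its bond order. The bond orders are of Wiberg's kind, in the IAO basis. What follows is electronic energy at B3LYP-D3(BJ)/def2-SVP in the gas phase, with each barrier counted from the complex of the two partners, wherever nothing else is named.

The pairs to look at are C5 with C7 and N3 with C4. At 26% of the stretch of the path in which the bonds change, the electronic energy at B3LYP-D3(BJ)/def2-SVP in the gas phase is 13.8 kcal/mol above the complex of the two partners, with C5-C7 at 2.29 Å (bond order 0.22), N3-C4 at 2.47 Å (0.14). Where on the path does the transition state lie? The transition state is reached at 36% of the stretch of the path in which the bonds change. How high does it stand? The climb comes out as a 14.8 kcal/mol barrier above the complex of the two partners, in electronic energy at B3LYP-D3(BJ)/def2-SVP in the gas phase. Beside it stands an 18.0 kcal/mol barrier above the complex of the two partners, in electronic energy at ωB97M-V/def2-TZVP//B3LYP-D3(BJ)/def2-SVP in the gas phase. How far have the forming bonds come at that point? At the transition state the two forming bonds stand, on average, at 29% of their change in bond order; under 40% counts as early and over 60% as late, so it is early; the per cent of the stretch measures something else, the place on the way. The path runs in one stage.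

The next place to look is again at C5-C7 and N3-C4. At 97% of the stretch of the path in which the bonds change, the electronic energy at B3LYP-D3(BJ)/def2-SVP in the gas phase is 29.2 kcal/mol below the complex of the two partners, with C5-C7 at 1.53 Å (bond order 0.97), N3-C4 at 1.53 Å (0.95). From the point at 97% of that stretch the energy has 20.0 kcal/mol yet to fall to the minimum at the product end of the path. The calculation gives a -49.2 kcal/mol reaction energy between the minima at the two ends of the path, in electronic energy at B3LYP-D3(BJ)/def2-SVP in the gas phase.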